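`C=CC[N+:1](=[CH2:6])[O-:4].CC[C:3]#[CH:5]`

The bonds to make are C6-C3 and O4-C5, and no bond has to be broken outright, in the reaction `C=CC[N+:1](=[CH2:6])[O-:4].CC[C:3]#[CH:5]>>C=CC[N:1]1[CH2:6][C:3](CC)=[CH:5][O:4]1`. As drawn, from left to right, this step is a 1,3-dipolar cycloaddition of a nitrone to an alkyne.

The nitrone, `C=CC[N+:1](=[CH2:6])[O-:4]`, carries its reacting atoms in a chain of three: the methylene carbon C6, the nitrogen N1 and the oxygen O4. N1 bears a formal positive charge and O4 a formal negative charge. C6 is joined to N1 by a double bond and bears two hydrogens. N1 has one further substituent, an allyl group, whose carbon-carbon double bond takes no part and is drawn unchanged on both sides of the arrow. The alkyne, `[CH:5]#[C:3]CC`, is a terminal one: C5 bears a hydrogen and C3 bears an ethyl group. Its triple bond, C3-C5, is the part that reacts. The methylene carbon C6 goes to the substituted alkyne carbon C3, and the oxygen O4 goes to C5, the alkyne carbon with the hydrogen. At the saddle point the reacting atoms form a ring of five atoms. C6-N1 drops to a single bond, and C3-C5 drops to a double bond. N1-O4 is drawn as a single bond on both sides of the arrow. The product, `C=CC[N:1]1[CH2:6][C:3](CC)=[CH:5][O:4]1`, holds one new ring of five atoms, closed by C6-C3 and O4-C5, with no formal charge on N1 or O4; C3 keeps its ethyl group, C5 its hydrogen and N1 its allyl group.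

Geometries from B3LYP-D3(BJ)/def2-SVP; on them electronic energies in the gas phase, barriers from the separated molecules. 9.4 kcal/mol at B3LYP-D3(BJ)/def2-SVP, 14.2 kcal/mol at ωB97M-V/def2-TZVP: this step's barrier moves by +4.8 kcal/mol between the two. In its class, 194 steps computed alike, the same change comes to +4.8 kcal/mol in the median and to between +3.5 kcal/mol and +5.6 kcal/mol in eight of ten: this step lies inside that span. In eight of ten or more of these steps the class's median, added to the barrier at B3LYP-D3(BJ)/def2-SVP, gave the barrier at ωB97M-V/def2-TZVP to within 1.3 kcal/mol: on a next step of the class computed alike allow for that much. For this step too the sum came within the allowance: 14.2 kcal/mol, 0.0 kcal/mol from its barrier at ωB97M-V/def2-TZVP.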